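The phenyl member: `C[n:7]1[n:3][n:9][c:4](-c2ccccc2-c2ccccc2)[n:8]1>>C[N-:7][N+:8]#[C:4]c1ccccc1-c1ccccc1.[N:3]#[N:9]`. The formyl member: `C[n:7]1[n:3][n:9][c:4](-c2ccccc2C=O)[n:8]1>>C[N-:7][N+:8]#[C:4]c1ccccc1C=O.[N:3]#[N:9]`.

As drawn, from left to right, either reaction is a loss of dinitrogen from a 2-substituted tetrazole to a nitrile imine.

Common to the phenyl member and the formyl member is every atom that reacts. Each starts from a five-membered ring of four nitrogen atoms and one carbon atom. In that ring, as labelled, N7 carries a methyl group and is bonded to N3 and N8; N3 is bonded to N9, N9 to C4, and C4 to N8. C4, the ring carbon, carries a benzene ring. Two bonds break in each reaction, C4-N9 and N7-N3, and no bond forms between atoms that were previously unjoined. The ring opens at these two places and gives two products. N3 and N9, already bonded to each other, are released as dinitrogen, drawn with a triple bond. The other product keeps the chain of methyl group, N7, N8, C4 and benzene ring: N7 bears a formal negative charge, N8 a formal positive charge, and C4 and N8 are drawn with a triple bond. The one group that is changed sits on the benzene ring: the phenyl member has a phenyl group there, the formyl member a formyl group. In both, the group stands on the ring carbon next to the carbon bonded to C4, so two carbons lie between it and C4.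

Either member's barrier starts from the reactant at its lowest located minimum; the geometries come from B3LYP-D3(BJ)/def2-SVP for both levels; a gap is called only where it is larger than 1.0 kcal/mol; the numbers compared are electronic energies in the gas phase.

At B3LYP-D3(BJ)/def2-SVP one finds a barrier of 41.6 kcal/mol for the phenyl member and of 44.3 kcal/mol for the formyl member: the two lie 2.7 kcal/mol apart, and the phenyl member has the lower barrier.

The phenyl member comes to a barrier of 38.2 kcal/mol at B3LYP-D3(BJ)/def2-TZVP, the formyl member to one of 40.4 kcal/mol: the two lie 2.2 kcal/mol apart, and the phenyl member has the lower barrier.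

Going from B3LYP-D3(BJ)/def2-SVP to B3LYP-D3(BJ)/def2-TZVP, the barrier of the phenyl member moves by -3.4 kcal/mol, that of the formyl member by -3.9 kcal/mol; the gap, the formyl member's barrier less the phenyl member's, goes from +2.7 kcal/mol to +2.2 kcal/mol: a move of 0.5 kcal/mol.

Among 46 counted pairs that 46 reactions of the class form, the sizes of the moves have these medians: 3.4 kcal/mol for a barrier, 0.2 kcal/mol for a gap; for eight of ten gaps the move is 0.6 kcal/mol or less; the order that is called at B3LYP-D3(BJ)/def2-SVP, in 30 pairs, stands at B3LYP-D3(BJ)/def2-TZVP in 26, is turned round in none and is too close to call in 4; this pair is one of those counted.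

For a further pair of this class, carry the gap over from B3LYP-D3(BJ)/def2-SVP to B3LYP-D3(BJ)/def2-TZVP unchanged and allow 0.6 kcal/mol, which covers eight cases of ten; a barrier by itself moves by 3.4 kcal/mol in the median, at least twice as far as a gap (0.2 kcal/mol); how true either level is lies outside these numbers.

This pair's own move of the gap, 0.5 kcal/mol, lies within the 0.6 kcal/mol that covers eight cases of ten; the phenyl member has the lower barrier at B3LYP-D3(BJ)/def2-SVP and at B3LYP-D3(BJ)/def2-TZVP alike: the order holds.

How often such an estimate holds was counted on some computed cases of the class; for further cases it may hold less often.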